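A: Start with the drawn reactant, `c1coc(-c2cc[n:1][c:8]([N:4]=[N+:6]=[N-:5])c2)n1`. It is a six-membered ring with N1 as its ring nitrogen, and C8, the ring carbon next to N1, carries an azide group through N4.

B: And the chain beyond N4?

A: N4 is bonded to N6, the central azide nitrogen, which has a formal plus charge. N6 is bonded to N5, the terminal nitrogen, which has a formal minus charge. N1 carries no substituent, and its other neighbour is a ring carbon bearing hydrogen.

B: Where is the oxazole ring?

A: It stands on the carbon across the six-membered ring from N1, joined through its own carbon between oxygen and nitrogen. One ring carbon separates that position from C8.

B: What comes out of this reactant?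

A: The product is `c1coc(-c2cc[n:1]3[n:5][n:6][n:4][c:8]3c2)n1`. It has a new five-membered ring of four nitrogens and one carbon, fused to the six-membered ring.

B: Which azide nitrogen ends up bonded to N1?

A: N5. The path around the new ring runs N1, C8, N4, N6, N5, so N1-N5 closes the ring. N4 keeps its two neighbours, C8 and N6. C8 and N1 are the two atoms shared by both rings of the product.

B: And the rest of the molecule?

A: The six-membered ring carries three hydrogens on both sides of the arrow, and the oxazole ring carries two. The product as drawn bears no formal charges.

B: So a single molecule closes on itself, with one bond formed and none broken.

A: Each number in a solvent rests on single points at the gas-phase geometries, in electronic energy at B3LYP-D3(BJ)/def2-SVP, and is set against the gas phase; the barrier is counted from the minimum at the reactant end of the path; up to 0.5 kcal/mol counts as about the same.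

B: The calculation gives this ring closure a barrier of 20.5 kcal/mol in the gas phase.

A: In the conductor-like model acetonitrile lowers the barrier by 1.1 kcal/mol and toluene lowers it by 0.6 kcal/mol.

B: In SMD acetonitrile lowers the barrier by 1.9 kcal/mol and toluene lowers it by 1.3 kcal/mol.

A: For acetonitrile SMD leaves the barrier 0.8 kcal/mol below the conductor-like model's, the larger of the two gaps between the models.

B: The charges are IAO charges.

A: The labelled atoms are the ring nitrogen N1, its neighbour C8 and the azide nitrogens N4, N6 and N5, and at them N1-N5 forms, C8-N4 gains double-bond character and N6-N5 goes down in bond order.

B: Signs aside, the labelled atoms bear 0.35 e less charge at the transition state than at the reactant end of the path.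

A: Take 100 steps computed alike whose labelled atoms bear over 0.10 e less charge, signs aside, at the transition state: acetonitrile in the conductor-like model lowers the barrier in 31 of them, leaves it about the same in 36 and raises it in 33; this step is among the 31 with the lower barrier; in SMD acetonitrile lowers this step's barrier.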